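`FC(F)(F)C(F)(F)[C:8](COC/[CH:7]=[CH:5]/[CH:6]=[CH2:3])=[CH2:9]`

Read the drawing first and trust nothing else yet. C8 bears the pentafluoroethyl group, a methylene of the ether tether and a double bond to the terminal methylene C9. C7 bears one hydrogen and the other methylene of that tether, and it is doubly bonded to C5. C5 is singly bonded to C6, and C6 is doubly bonded to the methylene end C3. The reaction as drawn is `FC(F)(F)C(F)(F)[C:8](COC/[CH:7]=[CH:5]/[CH:6]=[CH2:3])=[CH2:9]>>FC(F)(F)C(F)(F)[C@:8]12COC[C@H:7]1[CH:5]=[CH:6][CH2:3][CH2:9]2`. As drawn, from left to right, this step is an intramolecular Diels-Alder reaction. Two bonds form, C3-C9 and C7-C8. C3-C6, C5-C7 and C9-C8 drop to single bonds, and C6-C5 rises to a double bond. The drawn product holds a six-membered carbocycle fused to a five-membered ring that contains the oxygen.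

The forecaster reasoned that the pentafluoroethyl group would draw density out of the alkene and leave C9 as its electron-poor end. C3 was expected to pair with C9, and C8 was expected to be a costly partner for C7. C3-C9 was therefore expected to change before C7-C8. The forecaster argued that one activating group and no radical-stabilising substituent would rule out a stepwise route, so the path should run in one stage. The transition state was expected to be central. The forecaster judged the barrier from the mildly activated alkene, the flexible ether tether and the quaternary carbon at the ring fusion.

Now the numbers, and first their terms. What follows is electronic energy at B3LYP-D3(BJ)/def2-SVP in the gas phase wherever nothing else is named, with each barrier counted from the minimum at the reactant end of the path. For the bonds, the bond orders are of Wiberg's kind, in the IAO basis.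

Where does the transition state lie? The transition state lies at 45% of the stretch of the path in which the bonds change. How far have C3-C9 and C7-C8 come at that saddle point? At 45% of the stretch of the path in which the bonds change the electronic energy at B3LYP-D3(BJ)/def2-SVP in the gas phase is 16.1 kcal/mol above the minimum at the reactant end of the path, with C3-C9 at 2.19 Å (bond order 0.39), C7-C8 at 2.35 Å (0.28). How high is the climb? The calculation gives a barrier in electronic energy above the minimum at the reactant end of the path at B3LYP-D3(BJ)/def2-SVP in the gas phase that comes to 16.1 kcal/mol. Beside it stands a barrier in electronic energy above the minimum at the reactant end of the path at ωB97M-V/def2-TZVP//B3LYP-D3(BJ)/def2-SVP in the gas phase that comes to 20.6 kcal/mol. As to the height, the blind forecast of 27.0 kcal/mol for the barrier in electronic energy above the minimum at the reactant end of the path at B3LYP-D3(BJ)/def2-SVP in the gas phase was 10.9 kcal/mol too high. The blind forecast that the transition state would be central does not hold: judged by how far the bond changes have come, the transition state is early.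

Do C3-C9 and C7-C8 move as a pair, or does one go first? C3-C9 is half changed at 51% of the stretch of the path in which the bonds change, and C7-C8 is half changed at 58% of that stretch. The blind forecast that C3-C9 would change before C7-C8 along the path has the numbers leaning in its favour: they put C3-C9 ahead, though not by enough on every measure for a firm call. The forecast that the path would run in one stage holds: the path runs in one stage.

And where do C3-C9 and C7-C8 stand further along? At 98% of the stretch of the path in which the bonds change the electronic energy at B3LYP-D3(BJ)/def2-SVP in the gas phase is 23.4 kcal/mol below the minimum at the reactant end of the path, with C3-C9 at 1.58 Å (bond order 0.98), C7-C8 at 1.76 Å (0.88). The point at 98% of that stretch is not the path's end: its energy stands 17.9 kcal/mol above the minimum at the product end of the path. The calculation finds a reaction energy of -41.3 kcal/mol in electronic energy between the minima at the two ends of the path at B3LYP-D3(BJ)/def2-SVP in the gas phase.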